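Start with the drawing and take nothing on trust: in `C/[CH:5]=[CH:8]\[CH2:7][O:3]/[CH:6]=[CH:4]/Cc1ccccc1>>C[C@@H:5]([CH:8]=[CH2:7])[C@H:4](Cc1ccccc1)[CH:6]=[O:3]` a methyl group sits on C5 and a benzyl group on C4, and these are the two carbons to be joined. C5 shares its double bond with C8, and C8 is bound to the methylene carbon C7, which holds O3. O3 is bound in turn to C6, the partner of C4 in the second double bond. What must change? C4-C5 forms and O3-C7 breaks. C6-O3 rises to a double bond and C4-C6 drops to a single bond. C7-C8 rises to a double bond and C8-C5 drops to a single bond. O3 ends up as the oxygen of an aldehyde group on C6. As drawn, from left to right, this step is a Claisen-type [3,3]-sigmatropic rearrangement of an allyl vinyl or allyl aryl ether, sulfide or amine.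

Does a drawing say how all this happens? It says which bonds are involved, and the rest has to be argued. The forecaster reasoned that no intermediate was possible here. It thought that a single pericyclic transition state would carry the whole change in one stage. The forecaster expected O3-C7 to lengthen ahead of C4-C5 because the lone pairs of O3 would develop carbonyl character. The forecaster judged that the transition state would be central. It assumed that the methyl and benzyl groups on the carbons of the new bond would raise the barrier. Each claim now goes to the calculation.

Unless the sentence names something else, read every energy as electronic energy at B3LYP-D3(BJ)/def2-SVP in the gas phase and every barrier as measured from the minimum at the reactant end of the path. The bond orders are of Wiberg's kind, in the IAO basis.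

Where do C4-C5 and O3-C7 stand on the way up? At 26% of the stretch of the path in which the bonds change, the electronic energy at B3LYP-D3(BJ)/def2-SVP in the gas phase is 22.8 kcal/mol above the minimum at the reactant end of the path, with C4-C5 at 2.52 Å (bond order 0.15), O3-C7 at 1.78 Å (0.61).

Where does the transition state lie? The transition state is reached at 40% of the stretch of the path in which the bonds change. On the place of the saddle point in terms of bond order, the blind forecast that the transition state would be central holds: the two forming and breaking bonds have made 43% of their change in bond order at the transition state, on average: by that measure (under 40% early, over 60% late) it is central; where it lies on the way, in per cent of the stretch, is another measure. That saddle point has a chair shape, with its six atoms O3, C6, C4, C5, C8 and C7 lying roughly as in the chair form of cyclohexane.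

How high is it? The calculation gives a barrier of 30.6 kcal/mol above the minimum at the reactant end of the path, in electronic energy at ωB97M-V/def2-TZVP//B3LYP-D3(BJ)/def2-SVP in the gas phase. The path itself has a barrier of 25.2 kcal/mol above the minimum at the reactant end of the path, in electronic energy at B3LYP-D3(BJ)/def2-SVP in the gas phase. The blind forecast of 27.0 kcal/mol for the barrier in electronic energy above the minimum at the reactant end of the path at B3LYP-D3(BJ)/def2-SVP in the gas phase came out 1.8 kcal/mol too high, which counts as a hit.

Which bond moves sooner, O3-C7 or C4-C5? The blind forecast that O3-C7 would change before C4-C5 along the path holds: along the path O3-C7 changes before C4-C5. How far apart do the two stand? O3-C7 reaches half of its change at 35% of the stretch of the path in which the bonds change, and C4-C5 reaches half of its change at 56% of that stretch.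

How many stages lie between the two ends? The blind forecast that the path would run in one stage holds: the path runs in one stage.

What is left of O3-C7 at the far edge of the stretch, and where is C4-C5? At 99% of the stretch of the path in which the bonds change, the electronic energy at B3LYP-D3(BJ)/def2-SVP in the gas phase is 0.1 kcal/mol below the minimum at the reactant end of the path, with C4-C5 at 1.69 Å (bond order 0.88), O3-C7 at 2.50 Å (0.03). The path goes on beyond the point at 99% of that stretch: the energy there is still 14.1 kcal/mol above the minimum at the product end of the path. The calculation arrives at a reaction energy that comes to -14.2 kcal/mol between the minima at the two ends of the path, in electronic energy at B3LYP-D3(BJ)/def2-SVP in the gas phase.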